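Which bonds between the named atoms have to be made and broken in `CC[C:4](CC)([CH2:3]C(=O)C(F)(F)F)[S@@:5](C)=[O:2]>>CC[C:4](CC)=[CH:3]C(=O)C(F)(F)F.C[S:5][OH:2]`, and what sits at those atoms? The step drawn here, read from left to right, is a sulfoxide syn elimination.

The bond H3-O2 forms, and the bonds H3-C3 and C4-S5 break. H3 passes from C3 to O2, and S5 leaves C4 with O2 still attached to it. C3-C4 rises to a double bond. One molecule goes in and two come out.

The reactant `CC[C:4](CC)([CH2:3]C(=O)C(F)(F)F)[S@@:5](C)=[O:2]` is a sulfoxide built round S5, which carries a methyl group, C4 and, through a drawn double bond, O2; S5 is drawn with a defined configuration. C4 carries two ethyl groups besides S5 and C3, and it has no hydrogen. C3 is a methylene carbon: it holds H3, one other hydrogen and a carbonyl carbon, and that carbonyl carbon bears a trifluoromethyl group.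

One product, `CC[C:4](=[CH:3]C(=O)C(F)(F)F)CC`, is a trifluoromethyl ketone in which the carbon-carbon double bond stands next to the carbonyl group, and C3 keeps one hydrogen. The other product, `C[S:5][OH:2]`, has S5 between the methyl group and O2, with a single bond drawn from S5 to O2, and the former H3 sits on O2.

A solvent model enters by single points alone, on the geometries optimised in the gas phase; the level is B3LYP-D3(BJ)/def2-SVP throughout, and the kind of energy is electronic; barriers are heights above the reactant at its lowest located minimum. In the gas phase this step's barrier is 15.6 kcal/mol; in a conductor-like polarizable continuum model of toluene it is 16.6 kcal/mol; that makes a shift of +1.0 kcal/mol. Taking the 106 counted steps of the class together, the median of the shifts is +1.1 kcal/mol, and +0.4 kcal/mol to +1.6 kcal/mol is the span of eight in ten; this step is one of the counted; it lies within that span. Turning to a further step of this class, the class's rule gives that step's barrier in the conductor-like model of toluene as the one in the gas phase plus 1.1 kcal/mol, in most cases within 0.7 kcal/mol (so far does the span reach from its median); that margin is on the change of medium alone; at 0.7 kcal/mol the margin is over half of the median's 1.1 kcal/mol: the rule says which way the barrier shifts rather than how far. Taking this step as the case, 15.6 kcal/mol plus 1.1 kcal/mol is 16.7 kcal/mol, while the conductor-like model of toluene gives 16.6 kcal/mol, so that 0.1 kcal/mol lies between the two, inside the margin; without the 1.1 kcal/mol of the rule the gap is 1.0 kcal/mol.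

How often such an estimate holds was counted on some computed cases of the class; for further cases it may hold less often.

This step's gas-phase barrier is better taken from ωB97M-V/def2-TZVP, which on the same geometries gives 23.8 kcal/mol.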